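`CC(=O)[C:1]1=[CH:9][C@H:2](C)[S:8](=O)(=O)[CH2:5]1`

Same in both reactions: a ring of five atoms, C1, C9, C2, S8 and C5, with a methyl group on C2, two oxygens on S8 and a double bond between C1 and C9. In each reaction C2-S8 and C5-S8 break and sulfur dioxide leaves. C2-C9 rises to a double bond, C1-C5 rises to a double bond, and C9-C1 drops to a single bond. The open chain is what stays behind.

The one change is the group on C1. The acetyl member is `CC(=O)[C:1]1=[CH:9][C@H:2](C)[S:8](=O)(=O)[CH2:5]1`, with the carbonyl carbon bonded straight to C1. The acetoxymethyl member is `CC(=O)OC[C:1]1=[CH:9][C@H:2](C)[S:8](=O)(=O)[CH2:5]1`, with a methylene carbon between C1 and the acetoxy oxygen.

Note where that sits: C1 is itself a reacting atom, and the group stays on it throughout. C5 is its direct neighbour, and C2 stands two bonds away, through C9.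

Open questions for later me. How high is the barrier with each group? Do the two carbon-sulfur bonds respond alike, or does the one next to the group respond differently? Where does each step end?

Convention, once: what follows is electronic energy at ωB97M-V/def2-TZVP on geometries from B3LYP-D3(BJ)/def2-SVP in the gas phase wherever nothing else is named, with each barrier counted from the reactant at its lowest located minimum. For this pair, going from the acetoxymethyl member to the acetyl member raises the barrier in electronic energy above the reactant at its lowest located minimum at ωB97M-V/def2-TZVP//B3LYP-D3(BJ)/def2-SVP in the gas phase by 2.2 kcal/mol, from 30.7 kcal/mol to 32.9 kcal/mol.

Now the two transition states, bond by bond. The bond orders are of Wiberg's kind, in the IAO basis and the charges are IAO charges, at B3LYP-D3(BJ)/def2-SVP. The group stands on C1. The next bond to ask about is C5-S8, at the neighbouring carbon. How far has it come in each member? The share of its change in bond order that C5-S8 has made at the transition state of the acetoxymethyl member, 47%, is larger than that at the transition state of the acetyl member, 40%.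

And the bond on the other side of the sulfur? The share of its change in bond order that C2-S8 has made at the transition state of the acetoxymethyl member, 61%, is smaller than that at the transition state of the acetyl member, 67%. Within the acetyl member, at the transition state of the acetyl member, C5-S8 is less advanced than C2-S8.

Where do the transition states stand along the path? The transition state is central in both members. For the atoms losing bonds, the two members are about the same in the charge on C2, the charge on C5 and the charge on S8, all at the transition state.

Then the end of the step, with the open chain and sulfur dioxide apart: the reaction energy in electronic energy between the separate, relaxed molecules of the two sides at ωB97M-V/def2-TZVP//B3LYP-D3(BJ)/def2-SVP in the gas phase for the acetyl member, 20.2 kcal/mol, is higher than that for the acetoxymethyl member, 17.7 kcal/mol.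

A final look at the barriers, on the geometries' own method: the barrier in electronic energy above the reactant at its lowest located minimum at B3LYP-D3(BJ)/def2-SVP in the gas phase for the acetyl member, 19.2 kcal/mol, is higher than that for the acetoxymethyl member, 16.2 kcal/mol.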